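Bonds to break, reading `C[c:6]1[n:1][n:7](-c2cccc(-c3ccco3)c2)[c:5](=O)[o:9]1>>C[C:6]#[N+:1][N-:7]c1cccc(-c2ccco2)c1.O=[C:5]=[O:9]`: C6-O9 and N7-C5, with no new bond to make. The step drawn here, read from left to right, is a loss of carbon dioxide from a 1,3,4-oxadiazol-2(3H)-one to a nitrile imine. The reactant, `C[c:6]1[n:1][n:7](-c2cccc(-c3ccco3)c2)[c:5](=O)[o:9]1`, is a five-membered ring, its atoms running O9, C6, N1, N7, C5 and closing back on O9. C6 carries a methyl group and is drawn with a double bond to N1. N7 is the ring nitrogen with a substituent: a phenyl ring, which has a furan ring at the meta position relative to N7, joined through the furan carbon next to the furan oxygen. C5 is the carbonyl carbon, flanked by N7 and O9, with its own oxygen outside the ring. Note to self: the two cuts open the ring at two separate places and leave two molecules. One is `O=[C:5]=[O:9]`, made up of C5, O9 and the carbonyl oxygen; C5-O9 rises to a double bond, giving C5 two double bonds to oxygen. The other is `C[C:6]#[N+:1][N-:7]c1cccc(-c2ccco2)c1`, an open chain in which C6 has just two neighbours, the methyl carbon and N1. C6-N1 is drawn there as a triple bond. N1 bears a formal positive charge and N7 a formal negative charge, whereas the reactant is drawn with no formal charges at all. N7 has two neighbours in this chain, N1 and the phenyl carbon.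

The barriers told here are electronic energies, all at B3LYP-D3(BJ)/def2-SVP; no structure was relaxed in a solvent model: each such model acts on the gas-phase geometries as they are; barriers are heights above the reactant at its lowest located minimum. This step's barrier stands at 54.1 kcal/mol in the gas phase and at 51.9 kcal/mol in a conductor-like polarizable continuum model of toluene: the change of medium shifts the barrier by -2.2 kcal/mol. Taking the 111 counted steps of the class together, the same change of medium shifts the barrier by -2.1 kcal/mol in the median, and by -2.8 kcal/mol to -1.4 kcal/mol in eight of ten; this step is one of the counted; it lies within that span. If a further step of this class is in question, the class's rule gives that step's barrier in the conductor-like model of toluene as the one in the gas phase less 2.1 kcal/mol, plus or minus 0.7 kcal/mol, the span's greatest distance from the median; what the margin covers is the shift's spread among the counted steps, not a model's error. Carried out on this step, the rule gives 54.1 kcal/mol less 2.1 kcal/mol, that is 52.0 kcal/mol; the barrier computed in the conductor-like model of toluene is 51.9 kcal/mol; the gap, 0.1 kcal/mol, lies inside the margin; had nothing been taken off, 2.2 kcal/mol would lie between the two.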